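Start from the drawing. The alkene `C[C:8](C)=[C:9](C)[CH3:6]` has four methyl groups on the C8-C9 double bond, two on C8 and two on C9, and neither alkene carbon carries a hydrogen. All four methyl groups are alike as drawn; the labels pick out one of those on C9 as C6, and one of its three hydrogens is called H6 here. The imine `[NH:5]=[CH2:3]` is methanimine: C3 is a methylene end with two hydrogens, N5 carries one hydrogen, and no carbon substituent stands on either atom. Neither molecule has a ring or a formal charge. Written out, the step is `C[C:8](C)=[C:9](C)[CH3:6].[NH:5]=[CH2:3]>>C[C:8](C)([CH2:3][NH2:5])[C:9](C)=[CH2:6]`. Steps of two public data sets, computed anew, with the same pattern of forming, breaking and order-changing bonds between the same elements make up its class.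

Two molecules enter and one leaves, an adduct of the two with no atom lost. Two bonds form: C8-C3, joining the imine carbon to the alkene carbon that does not bear C6, and N5-H6. One bond breaks: C6-H6, and H6 leaves the methyl carbon C6 for the imine nitrogen N5. Three further bonds change order. C8-C9 drops to a single bond. C9-C6 rises to a double bond. C3-N5 drops to a single bond. At the saddle point the reacting atoms form a ring of six atoms, running C8, C9, C6, H6, N5, C3 and back to C8. Beyond the pattern of bonds, the substituents at the reacting atoms are methyl groups and hydrogens alone: two methyl groups at C8, one at C9 besides C6, two hydrogens left on C6, two on C3, one on N5 besides H6. What is new in `[CH2:6]=[C:9](C)[C:8](C)(C)[CH2:3][NH2:5]` is a quaternary carbon at C8, a primary amine at N5 on the methylene C3, and a terminal methylene C6 on C9.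

The geometries come from B3LYP-D3(BJ)/def2-SVP; the barriers, electronic energies in the gas phase, count from the separated molecules. Between M06-2X/def2-TZVP and ωB97M-V/def2-TZVP this step's barrier moves by +1.9 kcal/mol: from 24.8 kcal/mol to 26.7 kcal/mol. The 52 steps of its class computed alike show +1.4 kcal/mol in the median for that change, eight of ten between +0.3 kcal/mol and +2.1 kcal/mol: this step lies inside that span. The barrier at M06-2X/def2-TZVP with the class's median added came within 1.1 kcal/mol of the barrier at ωB97M-V/def2-TZVP in eight of ten or more of these steps: allow for as much on a next step of the class. For this step too the sum came within the allowance: 26.2 kcal/mol, 0.5 kcal/mol from its barrier at ωB97M-V/def2-TZVP; with nothing added the two barriers lie 1.9 kcal/mol apart; this step is itself among the 52 steps counted.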